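The forecaster could see the drawn structures and the bonds that change; it could see no number of the calculation. Here is what it saw: `c1cc(ccc1Cl)[C@H]1[C@](C)(C2CCN(CC2)[C:8]([O-:9])=O)O1.[CH3:1][Br:5]>>C1N(CCC(C1)[C@@]1(O[C@H]1c1ccc(cc1)Cl)C)[C:8]([O:9][CH3:1])=O.[Br-:5]`. As drawn, the step is a substitution of halide by a carboxylate. The substrate carries the negative charge on O9, in the group on the piperidine nitrogen, and also holds an epoxide and a chlorophenyl ring. The bromomethane supplies C1 and Br5. O9-C1 forms and C1-Br5 breaks.

The forecaster pictured an attack by O9 on the back of C1 with bromide expelled. The forecaster reasoned that a methyl carbon would carry no penalty for that attack. The forecaster thought the epoxide and the rings would act mostly as spectators. It thought that charge shared across two oxygens would make the anion a moderate nucleophile, much weaker than a bare alkoxide. It reasoned that donation from the ring nitrogen would make the anion a little stronger than a simple carboxylate. Bromide should be a good leaving group, and the forecaster expected a clearly exothermic step. The forecaster assumed a fairly strong attraction between the two partners. Reaching the transition state was thought to cost part of that attraction and some of the delocalisation. The forecaster concluded with one figure for the barrier. The forecaster reasoned that an exothermic step should have a somewhat early transition state. The forecaster expected C1-Br5 to be stretched there beyond its normal length. It expected O9-C1 to be long against a normal single bond. It guessed one figure for each bond.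

Now the calculation. Both energies and geometries stem from a neural network potential named OrbMol v2. Throughout, counting starts at the two partners' complex, with gas-phase electronic energy, where nothing else is named. For this step the computation yields a barrier of 12.7 kcal/mol. The blind forecast of 11.0 kcal/mol for the barrier came out 1.7 kcal/mol too low. The path began from one starting conformer.

The bond to bromine comes next, and the optimised structures have C1-Br5 measuring 1.97 Å at the path's reactant end and a C1-Br5 distance of 2.38 Å at the saddle. The forecast of 2.28 Å for C1-Br5 proved 0.10 Å too short.

GFN2-xTB supplied the Wiberg bond orders and the charges. Bond by bond, the calculation yields O9-C1 with a bond order of 0.33 at the transition state, C1-Br5 with a bond order of 0.57 and C8-O9 with a bond order of 1.34. On the charge side, the substrate has given up charge at the transition state, and the bromomethane has taken up charge at the transition state.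

For the bond to oxygen, the structures give an O9-C1 distance of 1.43 Å at the product end and an O9-C1 distance of 2.02 Å at the saddle point. The guess of 2.05 Å for O9-C1 turned out 0.03 Å too long. The potential aims to copy ωB97M-V in def2-TZVPD.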